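`[N-:4]=[N+:8]=[O:3].COC[C:9](C(=O)OC)=[CH2:6]`

Let us draw the ring in which everything happens. It has five atoms: O3, N8 and N4 from one partner, C6 and C9 from the other. The triatomic partner is `[N-:4]=[N+:8]=[O:3]`, with N8 in the middle, a formal positive charge on N8 and a formal negative charge on N4. The alkene is `COC[C:9](C(=O)OC)=[CH2:6]`. Its C6 is a plain methylene end, and its C9 carries both the methyl ester group and the methoxymethyl group. The product we are heading for is `COC[C@@:9]1(C(=O)OC)[O:3][N:8]=[N:4][CH2:6]1`, a five-membered heterocycle.

Now the bonds. Two bonds form: O3-C9 forms at the substituted carbon, and N4-C6 forms at the methylene end. Inside the alkene, C9-C6 drops to a single bond. Within the triatomic partner, O3-N8 drops to a single bond as well. That is all the bookkeeping the drawings give us, and it closes the ring.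

What remains open we write on the side of the board as questions. How high is the climb? Where on the path does the transition state lie? Does the path run through in one go? And which of the two new bonds has come further at the top?

We need two conventions before we can walk the path. On the energies, energies are given in electronic energy at B3LYP-D3(BJ)/def2-SVP in the gas phase, unless something else is named, and a barrier is counted from the complex of the two partners. On the electronic bookkeeping, the charges are IAO charges and the bond orders are of Wiberg's kind, in the IAO basis.

We start at the reactant end and look at the two gaps that have to close, the one between O3 and C9 and the one between N4 and C6. The calculation finds that at 4% of the stretch of the path in which the bonds change the electronic energy at B3LYP-D3(BJ)/def2-SVP in the gas phase is 13.7 kcal/mol above the complex of the two partners, with O3-C9 at 2.49 Å (bond order 0.04), N4-C6 at 2.37 Å (0.08).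

Next we ask for the top itself. Along this coordinate, the transition state comes at 45% of the stretch of the path in which the bonds change. Counting all the changing bonds, judged by how far the bond changes have come, the transition state is central. What does the climb cost? The saddle point stands for a barrier in electronic energy above the complex of the two partners at B3LYP-D3(BJ)/def2-SVP in the gas phase that comes to 27.2 kcal/mol. On the same geometries, the second method yields a barrier in electronic energy above the complex of the two partners at ωB97M-V/def2-TZVP//B3LYP-D3(BJ)/def2-SVP in the gas phase that comes to 31.9 kcal/mol.

Now the two new bonds at that summit. Which has come further? In the optimised saddle point, at the transition state, O3-C9 is less advanced than N4-C6. We can also ask each bond for its own midpoint. For the bond at the methylene end, N4-C6 reaches half of its change at 45% of the stretch of the path in which the bonds change. For the bond at the substituted carbon, O3-C9 reaches half of its change at 63% of that stretch.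

Is there any resting place between these events? As for the profile, the path runs in one stage.

Finally we step over to the product side and look once more at the same two contacts, now as ring bonds in the making. The computed path shows that at 75% of the stretch of the path in which the bonds change the electronic energy at B3LYP-D3(BJ)/def2-SVP in the gas phase is 17.1 kcal/mol above the complex of the two partners, with O3-C9 at 1.87 Å (bond order 0.59), N4-C6 at 1.58 Å (0.87).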